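Let us put the step on the board: `C[N:3]1[CH2:2][C@:6](C)(C(=O)C(F)(F)F)[C:9]1=O>>C[N:3]=[C:9]=O.C[C:6](C(=O)C(F)(F)F)=[CH2:2]`. The reactant holds a four-membered ring. Going round it, N3 carries a methyl group, C2 is a methylene, C6 carries a methyl group and a carbonyl group that ends in a trifluoromethyl group, and C9 is the ring carbonyl carbon, bonded to both N3 and C6. On the right of the arrow stand two molecules: in one, C6 is doubly bonded to C2 and keeps its methyl and carbonyl groups; in the other, C9 is doubly bonded to N3 and to its oxygen.

As drawn, from left to right, this step is a [2+2] cycloreversion of a beta-lactam to an alkene and an isocyanate.

Two ring bonds have to break, C6-C9 and C2-N3. C6-C2 rises to a double bond. N3-C9 rises to a double bond as well. We now have some open questions. How long are the two breaking bonds at the transition state? Where between reactant and product does that point lie? Does the path pass through an intermediate?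

Our starting lengths are C6-C9 at 1.59 Å at the reactant end of the path and C2-N3 at 1.46 Å. At the saddle point, the optimised structure has C6-C9 at 2.25 Å and C2-N3 at 1.93 Å at the transition state.

Now the bonding: by bond order is meant the Wiberg bond order in the IAO basis, by charge the IAO charge, at B3LYP-D3(BJ)/def2-SVP. How far has each bond come? Here the bond order of C6-C9 at the transition state, 0.18, is smaller than that of C2-N3, 0.43. In terms of progress, C6-C9 has made 78% of its change in bond order at the transition state, and C2-N3 has made 56% of its change in bond order. On the other side of the ledger we find C6-C2 with a bond order of 1.27 and N3-C9 with a bond order of 1.59. Over the breaking pair, the two breaking bonds have made 67% of their change in bond order on average, and the transition state is late.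

And the charges at the two ends of C6-C9? At one end we have C6 with a charge of -0.07 e at the reactant end of the path, then C6 with a charge of -0.20 e at the transition state. At the other end we have C9 with a charge of 0.42 e at the reactant end of the path, then C9 with a charge of 0.54 e at the transition state.

As for an intermediate, the path runs in one stage.

How high is the climb? We need a convention for that: what follows is electronic energy at ωB97M-V/def2-TZVP on geometries from B3LYP-D3(BJ)/def2-SVP in the gas phase, with each barrier counted from the reactant at its lowest located minimum, wherever nothing else is named. For this step the calculation gives a barrier of 53.1 kcal/mol at ωB97M-V/def2-TZVP//B3LYP-D3(BJ)/def2-SVP in the gas phase, in electronic energy, above the reactant at its lowest located minimum. And where does the step end? The two sides stand apart by a 14.3 kcal/mol reaction energy at ωB97M-V/def2-TZVP//B3LYP-D3(BJ)/def2-SVP in the gas phase, in electronic energy, between the separate, relaxed molecules of the two sides.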